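Right, what is drawn. The first molecule is `F/[CH:7]=[CH:9]/[CH:5]=[CH2:6]`. A fluorine sits on C7, at one end of the chain of four carbons. C6, at the other end, is a methylene end. C9 and C5 are the inner carbons, each with one hydrogen. The second molecule is `O=C[C:3](F)=[CH2:2]`. C3 carries two groups, a fluorine and a formyl group. C2 is a methylene end. So each molecule offers one end with a fluorine and one end with hydrogens alone.

Now the fork. I see two ways to join those ends. The exo meta path draws the first: `F/[CH:7]=[CH:9]/[CH:5]=[CH2:6].O=C[C:3](F)=[CH2:2]>>O=C[C@:3]1(F)[CH2:6][CH:5]=[CH:9][C@@H:7](F)[CH2:2]1`. Here C6-C3 forms and C7-C2 forms. The exo ortho path draws the second: `F/[CH:7]=[CH:9]/[CH:5]=[CH2:6].O=C[C:3](F)=[CH2:2]>>O=C[C@@:3]1(F)[C@H:7](F)[CH:9]=[CH:5][CH2:6][CH2:2]1`. Here C6-C2 forms and C7-C3 forms. In both pairings C5-C9 rises to a double bond. C6-C5 and C9-C7 each drop to a single bond, and so does the old double bond between C2 and C3. Each pairing comes under two names. Endo means the formyl group points towards the diene's two inner carbons, and exo means it points away from them. That makes four paths: exo meta, exo ortho, endo ortho and endo meta. On each of them the reacting atoms form a ring of six atoms at the transition state.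

The forecaster reasoned that the formyl group on C3 would pull density out of the double bond. It reasoned that this would leave C2 as the carbon most eager to accept electrons. The forecaster thought that the fluorine on C7 would push its lone pairs into the chain and enrich C6. The forecaster argued that matching C6 with C2 would put the ortho paths below the meta paths. It judged that fluorine would be small enough for the new centre on C3 to cost little. The forecaster thought that exo would lie below endo in both pairings, since the formyl group would meet the diene's hydrogens in endo. It expected the split between ortho and meta to be larger than the split between exo and endo. The forecaster expected that the order would run exo ortho, endo ortho, exo meta, endo meta.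

Unless something else is named, an energy here is an electronic energy at ωB97M-V/def2-TZVP on geometries from B3LYP-D3(BJ)/def2-SVP in the gas phase and a barrier is counted from the separated molecules. Now the barriers: the blind forecast that the barriers would rise in the order the exo ortho path, the endo ortho path, the exo meta path and the endo meta path stays open: the calculation does not settle it: in rising order of the barrier in electronic energy above the separated molecules at ωB97M-V/def2-TZVP//B3LYP-D3(BJ)/def2-SVP in the gas phase: the endo meta path, 17.5 kcal/mol, and the endo ortho path, 17.6 kcal/mol, and the exo meta path, 17.6 kcal/mol, and the exo ortho path, 18.1 kcal/mol, about the same.

I take the two endo paths next. The barrier in electronic energy above the separated molecules at ωB97M-V/def2-TZVP//B3LYP-D3(BJ)/def2-SVP in the gas phase of the endo ortho path and that of the endo meta path lie 0.1 kcal/mol apart, which counts as about the same. The endo meta path and the endo ortho path lie too close to name a winner. I set the exo meta path beside the endo meta path: the barrier in electronic energy above the separated molecules at ωB97M-V/def2-TZVP//B3LYP-D3(BJ)/def2-SVP in the gas phase of the exo meta path and that of the endo meta path lie 0.1 kcal/mol apart, which counts as about the same. Over all four paths I note a range of 0.6 kcal/mol between the lowest and the highest value of the barrier in electronic energy above the separated molecules at ωB97M-V/def2-TZVP//B3LYP-D3(BJ)/def2-SVP in the gas phase in the series.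

Next I go inside the transition states. By bond order is meant the Wiberg bond order in the IAO basis, at B3LYP-D3(BJ)/def2-SVP. The transition state is early in all four paths. I start with the exo meta path. C6-C3 has covered 23% of the way to its product bond order at the transition state of the exo meta path, and C7-C2 has covered 43% of the way to its product bond order. I move to the exo ortho path. C6-C2 has covered 48% of the way to its product bond order at the transition state of the exo ortho path, and C7-C3 has covered 19% of the way to its product bond order. The endo ortho path is my third. C6-C2 has covered 48% of the way to its product bond order at the transition state of the endo ortho path, and C7-C3 has covered 18% of the way to its product bond order. That leaves the endo meta path. C6-C3 has covered 22% of the way to its product bond order at the transition state of the endo meta path, and C7-C2 has covered 44% of the way to its product bond order.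

How even are the two forming bonds on each path? In rising order of the synchronicity at the transition state: the endo ortho path, 0.54, and the exo ortho path, 0.56, about the same; the endo meta path, 0.67, and the exo meta path, 0.69, about the same.

The products remain. The exo meta path has a reaction energy of -48.8 kcal/mol in electronic energy between the separate, relaxed molecules of the two sides at ωB97M-V/def2-TZVP//B3LYP-D3(BJ)/def2-SVP in the gas phase on the exo meta path. The exo ortho path comes to a reaction energy of -47.9 kcal/mol in electronic energy between the separate, relaxed molecules of the two sides at ωB97M-V/def2-TZVP//B3LYP-D3(BJ)/def2-SVP in the gas phase on the exo ortho path. The endo ortho path shows a reaction energy of -47.5 kcal/mol in electronic energy between the separate, relaxed molecules of the two sides at ωB97M-V/def2-TZVP//B3LYP-D3(BJ)/def2-SVP in the gas phase on the endo ortho path. The endo meta path has a reaction energy of -49.8 kcal/mol in electronic energy between the separate, relaxed molecules of the two sides at ωB97M-V/def2-TZVP//B3LYP-D3(BJ)/def2-SVP in the gas phase on the endo meta path.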